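Which bonds change, and between which named atoms, in the step `Cl[C:4]#[CH:1].C[BH:9]C>>C[B:9](C)[C:4](Cl)=[CH2:1]`?

In the alkyne `Cl[C:4]#[CH:1]`, C4 carries a chlorine atom, C1 carries one hydrogen atom, and a triple bond joins the two carbons. In dimethylborane, `C[BH:9]C`, B9 carries two methyl groups and the hydrogen atom H9.

The step drawn here, read from left to right, is a hydroboration of an alkyne by a free monomeric borane, boron and hydrogen adding to one side over four centres.

Two bonds form: C4-B9 joins boron to the carbon that bears chlorine, and C1-H9 joins the hydrogen from boron to the carbon that already bears a hydrogen atom. One bond breaks, B9-H9. C4-C1 drops to a double bond. In the product `C[B:9](C)[C:4](Cl)=[CH2:1]`, C4 now bears the chlorine atom and the dimethylboryl group, and C1 bears two hydrogen atoms, the former H9 among them.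

The two barriers are taken from the separated molecules; one level serves throughout, B3LYP-D3(BJ)/def2-SVP in the gas phase, for geometries and harmonic frequencies too; in this class two molecules meet at the saddle point. To the electronic barrier is added the change in zero-point energy, the energy that a molecule's vibrations keep even at absolute zero. In electronic energy the barrier is 2.4 kcal/mol, with zero-point energy 4.3 kcal/mol: this step's correction comes to +1.9 kcal/mol. 76 steps of the class are counted: their median correction is +1.8 kcal/mol, and four of five run from +0.1 kcal/mol to +2.2 kcal/mol; this step's correction lies inside that range. For a further step of the class: its electronic barrier plus 1.8 kcal/mol, margin 1.7 kcal/mol: enough in at least four of five counted steps. For this step the sum is 4.2 kcal/mol, the computed barrier 4.3 kcal/mol: a gap of 0.1 kcal/mol, inside the margin.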